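In `CCC(=O)c1ccc(-[c:3]2[n:4][n:7][n:5](C)[n:6]2)cc1`, C3 carries the aryl group and N5 carries a methyl group, whereas N4, N6 and N7 carry no substituent. N6 stands between C3 and N5, bonded to each of them. The aryl group is a benzene ring with a propanoyl group at the para position: an ethyl ketone whose carbonyl carbon is joined directly to the ring. C3 is attached to the ring carbon opposite that carbonyl group. The tetrazole ring is five-membered, with one carbon and four nitrogens, and the benzene ring is six-membered.

Inside the tetrazole ring, N4 and N7 are neighbours; N4 is also bonded to C3, and N7 to N5. In `CCC(=O)c1ccc(-[c:3]2[n:4][n:7][n:5](C)[n:6]2)cc1>>CCC(=O)c1ccc([C:3]#[N+:6][N-:5]C)cc1.[N:4]#[N:7]`, C3-N4 and N5-N7 break, and the ring opens at these two places. N4 and N7 leave as dinitrogen, `N#N`, drawn with a triple bond between them. The remaining atoms form `CCC(=O)c1ccc([C:3]#[N+:6][N-:5]C)cc1`, a nitrile imine with the open chain C3, N6, N5. In this chain, C3-N6 is drawn as a triple bond, N6 carries a positive formal charge and N5 a negative one.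

The substituents stay where they were. The aryl group is on C3, at one end of the chain, and the methyl group is on N5, at the other. The propanoyl group stays para to C3 on the benzene ring, and its carbonyl group appears in the same form on both sides of the reaction.

This reaction's class has a card, which rests on 39 reactions of our own computing; each is, as drawn, a loss of dinitrogen from a 2,5-disubstituted tetrazole to a nitrile imine, and has a path that joins its two ends; all of them have an acceptor group, an alkyl group or a substituted alkyl group as their varied group; this reaction, of which the same holds, is not among them. A barrier counts from the minimum at the reactant end of the path; all energies are electronic, at ωB97M-V/def2-TZVP//B3LYP-D3(BJ)/def2-SVP in the gas phase. The card's median barrier, 51.5 kcal/mol, serves as the estimate for this reaction; eight of ten of the card's barriers lie between 45.7 kcal/mol and 52.9 kcal/mol. As an estimate for a member left out, the median of the others has a mean absolute error of 2.3 kcal/mol; for 79% of the members it lies within two kcal/mol. Calculated, this reaction's barrier is 52.2 kcal/mol. This barrier lies inside the span in which eight of ten of the card's barriers lie. The estimate missed by 0.7 kcal/mol, too low; that is smaller than the card's mean error of 2.3 kcal/mol. At the saddle point, for C3-N4 eight of ten of the card's reactions have 1.78 Å to 1.83 Å; their median, the estimate, is 1.81 Å, and the calculation gives 1.82 Å, 0.01 Å from it; for N5-N7 eight of ten of the card's reactions have 2.13 Å to 2.26 Å; their median, the estimate, is 2.16 Å, and the calculation gives 2.19 Å, 0.03 Å from it. Judged by how far the bond changes have come, the transition state is late.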